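I look at what sits on the reacting atoms. One molecule is `CC/[CH:6]=[N+:8](/C)[O-:1]`, a nitrone. C6 carries an ethyl group and a hydrogen, and a double bond joins it to N8. N8 carries a methyl group and the formal positive charge. O1 sits on N8 and carries the formal negative charge. The other molecule is `C/[CH:9]=[CH:7]/C`, an alkene. C9 and C7 each carry a methyl group and a hydrogen. The two methyl groups stand on opposite sides of the double bond as drawn.

Now I pair the ends. C6 joins C9 and O1 joins C7. I write the change out: `CC/[CH:6]=[N+:8](/C)[O-:1].C/[CH:9]=[CH:7]/C>>CC[C@H:6]1[N:8](C)[O:1][C@@H:7](C)[C@@H:9]1C`. C6-C9 forms and O1-C7 forms in the same step. C6-N8 drops to a single bond, and C9-C7 drops to a single bond. The new ring has five atoms: C6, N8, O1, C7 and C9.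

So where is the fork? The bonds give me none: both paths make C6-C9 and O1-C7. Path 1 ends at `CC[C@@H:6]1[C@@H:9](C)[C@H:7](C)[O:1][N:8]1C`. Path 2 ends at `CC[C@H:6]1[C@@H:9](C)[C@H:7](C)[O:1][N:8]1C`. I compare the two drawings atom by atom. They differ in the configuration at C6 and agree at C7 and C9. The fork is a matter of stereochemistry, then, and it sits at the carbon with the ethyl group.

The forecaster reasoned that the two paths would differ in the relation between the ethyl group on C6 and the methyl group on C9. It reasoned that path 2 would put these groups on the same side of the ring, and it reasoned that path 1 would put them on opposite sides. The forecaster argued that the new C6-C9 bond would be the critical one since both of its ends would carry an alkyl group. The forecaster thought that plain alkyl groups would give the paths no electronic difference. It judged that a repulsive contact across that bond would burden path 2. The forecaster expected that path 1 would have the lower barrier, and it judged that this one contact would set the size of the gap.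

Unless something else is named, an energy here is an electronic energy at ωB97M-V/def2-TZVP on geometries from B3LYP-D3(BJ)/def2-SVP in the gas phase and a barrier is counted from the separated molecules. The blind forecast that path 1 would have the lower barrier holds: the barrier in electronic energy above the separated molecules at ωB97M-V/def2-TZVP//B3LYP-D3(BJ)/def2-SVP in the gas phase on path 2, 19.7 kcal/mol, is higher than that on path 1, 16.5 kcal/mol. On the size of the gap, the blind forecast of 1.3 kcal/mol for the gap by which path 1 would lie below the other, both barriers taken in electronic energy above the separated molecules at ωB97M-V/def2-TZVP//B3LYP-D3(BJ)/def2-SVP in the gas phase, came out 1.9 kcal/mol too small, which counts as a hit.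

I commit to the result for the pair. Path 1 is favoured over path 2, of the paths computed: the barrier in electronic energy above the separated molecules at ωB97M-V/def2-TZVP//B3LYP-D3(BJ)/def2-SVP in the gas phase of path 1 lies 3.2 kcal/mol below that of path 2.

Now the saddle points themselves. On both paths the reacting atoms form a ring of five atoms at the transition state. Charges are IAO charges and bond orders are Wiberg bond orders in the IAO basis, at B3LYP-D3(BJ)/def2-SVP. The transition state is early in both paths. I take path 2 on its own for its forming bonds: C6-C9 and O1-C7 are about equally far along at the transition state of path 2. I set the two transition states side by side: the two paths are about the same in the mean share of their change in bond order that the two forming bonds have made, the charge on C6, the charge on O1, the charge on C9, the charge on C7 and the synchronicity, all at the transition state.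

I turn to the reaction energies: the reaction energy in electronic energy between the separate, relaxed molecules of the two sides at ωB97M-V/def2-TZVP//B3LYP-D3(BJ)/def2-SVP in the gas phase on path 2, -32.8 kcal/mol, and that on path 1, -33.0 kcal/mol, are about the same. One final pair of barriers remains: the barrier in electronic energy above the separated molecules at B3LYP-D3(BJ)/def2-SVP in the gas phase on path 2, 13.9 kcal/mol, is higher than that on path 1, 11.2 kcal/mol.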